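A: The bond to be made in `C[C:9]([CH+]/[CH:5]=[CH:3]/F)=[CH2:8]>>C[C+:9]1C=[CH:5][C@@H:3](F)[CH2:8]1` is C8-C3, and no bond has to be broken.

B: And the two double bonds of the reactant?

A: C8-C9 drops to a single bond. C5-C3 drops to a single bond, and the bond from C5 to its other carbon neighbour rises to a double bond. The reactant carries its formal positive charge on the carbon between C9 and C5, and the product carries it on C9. The fluorine stands on C3 at both ends. The drawn product holds a five-membered ring.

A: The step drawn here, read from left to right, is a 4 pi electrocyclic ring closure of a pentadienyl cation.

B: What is open, then? How high is the saddle point, does its height change from one kind of energy to the next, and from which starting point is it counted?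

A: We need a convention for all of that. Energies are given in electronic energy at ωB97M-V/def2-TZVP//B3LYP-D3(BJ)/def2-SVP in the gas phase, unless something else is named, and a barrier is counted from the reactant at its lowest located minimum. The calculation finds a barrier in electronic energy above the reactant at its lowest located minimum at ωB97M-V/def2-TZVP//B3LYP-D3(BJ)/def2-SVP in the gas phase that comes to 10.0 kcal/mol.

B: That is the bare electronic picture. What comes with zero-point energy?

A: The step shows a barrier in electronic energy with zero-point energy above the reactant at its lowest located minimum at ωB97M-V/def2-TZVP//B3LYP-D3(BJ)/def2-SVP in the gas phase that comes to 9.2 kcal/mol.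

B: And the next kind, enthalpy?

A: For enthalpy, the saddle point has a barrier in enthalpy above the reactant at its lowest located minimum at ωB97M-V/def2-TZVP//B3LYP-D3(BJ)/def2-SVP in the gas phase that comes to 8.7 kcal/mol.

B: Then free energy, with the harmonic treatment.

A: The step has a barrier in free energy (harmonic, 1 atm) above the reactant at its lowest located minimum at ωB97M-V/def2-TZVP//B3LYP-D3(BJ)/def2-SVP in the gas phase that comes to 9.4 kcal/mol. With the low modes treated after Grimme, it has a barrier in free energy (low modes after Grimme, 1 atm) above the reactant at its lowest located minimum at ωB97M-V/def2-TZVP//B3LYP-D3(BJ)/def2-SVP in the gas phase that comes to 9.8 kcal/mol.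

B: Both of those refer to a pressure. What does the standard state change?

A: A standard state is the reference concentration at which each dissolved species enters its free energy. The harmonic treatment there gives a barrier in free energy (harmonic, 1 M) above the reactant at its lowest located minimum at ωB97M-V/def2-TZVP//B3LYP-D3(BJ)/def2-SVP in the gas phase that comes to 9.4 kcal/mol. The treatment after Grimme gives a barrier in free energy (low modes after Grimme, 1 M) above the reactant at its lowest located minimum at ωB97M-V/def2-TZVP//B3LYP-D3(BJ)/def2-SVP in the gas phase that comes to 9.8 kcal/mol.

B: Each of these counts from the reactant at its lowest located minimum. Is there a second starting point for the count?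

A: Yes. The minimum at the reactant end of the path is a starting point of its own. The same saddle point, counted from there, has a barrier in electronic energy above the minimum at the reactant end of the path at ωB97M-V/def2-TZVP//B3LYP-D3(BJ)/def2-SVP in the gas phase that comes to 2.9 kcal/mol.

B: And where does the step lead?

A: The closure has a reaction energy of -18.2 kcal/mol in electronic energy between the minima at the two ends of the path at B3LYP-D3(BJ)/def2-SVP in the gas phase.

A: The step has a reaction energy of -23.2 kcal/mol in electronic energy between the minima at the two ends of the path at ωB97M-V/def2-TZVP//B3LYP-D3(BJ)/def2-SVP in the gas phase.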